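What does this step do to its bonds, and what should I allow for when its barrier is computed a second way?

Start with what sits on the reacting atoms in the drawing: `[NH:5]=[CH2:6].C#C[NH:3][C:8]#C>>C#C[NH:3][CH2:6][NH:5][C:8]#C`. A class means here the same pattern of bonds that form, break or change their order, between the same elements; its members are steps of two public data sets, computed anew.

One partner, `[CH2:6]=[NH:5]`, is methanimine. Its carbon, C6, is a methylene end that bears two hydrogens, and its nitrogen, N5, bears one hydrogen. C6 and N5 are joined by a double bond, and neither atom carries any other group. The other partner, `C#C[NH:3][C:8]#C`, is diethynylamine. Its nitrogen, N3, bears one hydrogen and two ethynyl groups. C8 is the carbon of one of those groups that is attached to N3, and it is joined by a triple bond to a terminal carbon with one hydrogen. The other ethynyl group stands on N3 on both sides of the arrow, and its atoms carry no labels.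

Now compare the two sides of the drawing. Two bonds form and one breaks: C6-N3 forms, N5-C8 forms, and N3-C8 breaks. C6-N5 drops to a single bond. The ethynyl group that holds C8 thus passes from N3 to N5, and the imine unit ends up inserted between N3 and C8. At the saddle point, the reacting atoms N3, C8, N5 and C6 form a ring of four atoms. Every hydrogen stays on the atom that bore it, and the two molecules become one.

The product, `C#C[NH:3][CH2:6][NH:5][C:8]#C`, has a new methylene bridge: C6 links N3 and N5, and each of these nitrogens bears one hydrogen and one ethynyl group.

Geometries from B3LYP-D3(BJ)/def2-SVP; on them electronic energies in the gas phase, barriers from the separated molecules. From B3LYP/def2-SVP to B3LYP-D3(BJ)/def2-SVP this step's barrier goes from 54.5 kcal/mol to 49.9 kcal/mol: by -4.6 kcal/mol. Among the 106 steps of its class computed alike the median move is -6.7 kcal/mol; between -8.1 kcal/mol and -5.1 kcal/mol lie eight of ten: this step lies over the upper end of that span. What to allow for on a next step of this class computed alike: 1.6 kcal/mol around the barrier at B3LYP/def2-SVP with the class's median added, as in eight of ten or more of these steps. On this step itself 54.5 kcal/mol with the median added gives 47.8 kcal/mol, 2.1 kcal/mol from the 49.9 kcal/mol at B3LYP-D3(BJ)/def2-SVP: outside that allowance; with nothing added the two barriers lie 4.6 kcal/mol apart; this step is one of the 106 steps counted.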